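The forecaster had the drawn structures, the list of bonds that change, the level and the medium. It had no number of the calculation: no energy, no distance, no bond order.

The reaction as drawn is `C/[N:4]=[CH:8]/[O:5][CH2:2]CO>>C[N:4]([CH:8]=[O:5])[CH2:2]CO`. Read from left to right, C2 sits on O5 at the start and on N4 at the end. N4 carries a methyl group on both sides, and C2 carries the chain that ends in the hydroxyl group. The N4-C2 bond forms and the O5-C2 bond breaks. C8-O5 rises to a double bond and N4-C8 drops to a single bond. N4, C8, O5 and C2 are the reacting atoms, and the transition state holds them in a ring of four atoms.

How high should the barrier be? The forecaster reasoned that the step was an intramolecular substitution at a saturated carbon, with nitrogen displacing oxygen. It reasoned that the ring would force nitrogen to approach from the face that the leaving oxygen occupied. It argued that the usual backside trajectory would be impossible. The forecaster thought that this geometry and the poor orbital overlap of a four-centre array would make the shift costly.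

What should the transition state look like? The forecaster pictured C2 roughly midway between O5 and N4, with both partial bonds stretched. It expected the forming N4-C2 distance to be marginally longer than the breaking O5-C2 distance, because nitrogen was seen as the larger partner. It reasoned that the symmetric four-centre geometry would outweigh the strongly exothermic change and would give a central transition state.

Now the calculation, beginning with the two bonds to C2. How long are they at the saddle point? For the bond that breaks, the optimised structure has O5-C2 measuring 1.44 Å at the reactant end of the path and O5-C2 measuring 2.20 Å at the transition state. The forecast of 2.00 Å for O5-C2 came out 0.20 Å too short. The new bond is computed with N4-C2 measuring 1.46 Å at the product end of the path and N4-C2 measuring 2.25 Å at the transition state. The forecast of 2.05 Å for N4-C2 came out 0.20 Å too short.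

How far have the bonds come at that point? Charges are IAO charges and bond orders are Wiberg bond orders in the IAO basis, at B3LYP-D3(BJ)/def2-SVP. The pair at C2 shows an N4-C2 bond order of 0.37 at the transition state and an O5-C2 bond order of 0.32. The other two ring bonds show a C8-O5 bond order of 1.46 and an N4-C8 bond order of 1.51. N4-C2 stands at 38% of its change in bond order, and O5-C2 stands at 65% of its change in bond order. The two forming and breaking bonds have made 51% of their change in bond order on average. The blind forecast that the transition state would be central holds: the saddle point is central.

What does the motion across the saddle point look like? The motion belongs to a single imaginary frequency of 536i cm-1. Of the stretching of the two forming and breaking bonds in the imaginary mode, O5-C2 makes up 65%. The saddle point comes with a synchronicity of 0.73 at the transition state. At the transition state, O5-C2 is further along than N4-C2. Over the whole path, along the path the bonds change in one stage, and along the path O5-C2 changes before N4-C2.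

Where does the charge sit on the way to the saddle point? On the oxygen side the path runs from O5 with a charge of -0.32 e at the reactant end of the path to O5 with a charge of -0.47 e at the transition state. On the nitrogen side it runs from N4 with a charge of -0.33 e at the reactant end of the path to N4 with a charge of -0.36 e at the transition state. The migrating atom runs from C2 with a charge of -0.07 e at the reactant end of the path to C2 with a charge of -0.08 e at the transition state.

What remains is the energy. Barriers are counted from the minimum at the reactant end of the path; unless something else is named they are given in electronic energy, in the gas phase, at M06-2X/def2-TZVP//B3LYP-D3(BJ)/def2-SVP. For the step as a whole the calculation gives a reaction energy in electronic energy between the minima at the two ends of the path at M06-2X/def2-TZVP//B3LYP-D3(BJ)/def2-SVP in the gas phase that comes to -14.4 kcal/mol. For the climb to the saddle point, the barrier in electronic energy above the minimum at the reactant end of the path in the gas phase, always with the saddle point and the minima on both sides as optimised at B3LYP-D3(BJ)/def2-SVP, comes to 53.9 kcal/mol at B3LYP-D3(BJ)/def2-SVP, 56.8 kcal/mol at ωB97M-V/def2-TZVP and 61.1 kcal/mol at M06-2X/def2-TZVP. The blind forecast of 45.0 kcal/mol for the barrier in electronic energy above the minimum at the reactant end of the path at M06-2X/def2-TZVP//B3LYP-D3(BJ)/def2-SVP in the gas phase came out 16.1 kcal/mol too low.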